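Let us put the drawn reaction on the board: `Cc1cccc([C:9]#[N+:7][S-:2])c1.C[CH:4]=[CH2:8]>>Cc1cccc([C:9]2=[N:7][S:2][C@@H:4](C)[CH2:8]2)c1`. On the left, C9 carries an aryl ring with a methyl group at the meta position. C9 is bonded to N7, and N7 is bonded to the terminal S2. Formal charges are drawn on this chain: plus on N7, minus on S2. In the partner, C4 carries a methyl group and C8 is the methylene end. On the right we read the new links: C9-C8 forms and S2-C4 forms. C8-C4 drops to a single bond, and C9-N7 is drawn triple on the left and double on the right. The product as drawn holds a five-membered ring.

As drawn, from left to right, this step is a 1,3-dipolar cycloaddition of a nitrile sulfide to an alkene.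

What should we expect from these structures alone? The forecaster reasoned that the dipole has a fragile nitrogen-sulfur linkage and a high-lying occupied orbital. It inferred that the frontier-orbital gap to a simple alkene would be small. The forecaster judged that such a gap should ease the climb to the saddle point. For the far end of the step, the forecaster reasoned that two new sigma bonds would replace two pi bonds. It argued that the dipole would give up much of its instability, and that a conjugated carbon-nitrogen double bond in the ring would partly make up for the lost aryl conjugation. The step would then run steeply downhill.

For the numbers that come now, barriers are counted from the separated molecules; unless something else is named they are given in electronic energy, in the gas phase, at ωB97M-V/def2-TZVP//B3LYP-D3(BJ)/def2-SVP. The calculation gives a 9.8 kcal/mol barrier in electronic energy above the separated molecules at ωB97M-V/def2-TZVP//B3LYP-D3(BJ)/def2-SVP in the gas phase. As for the height of the barrier, the blind forecast of 12.0 kcal/mol for the barrier in electronic energy above the separated molecules at ωB97M-V/def2-TZVP//B3LYP-D3(BJ)/def2-SVP in the gas phase lies 2.2 kcal/mol over the calculated value.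

We now walk through the kinds of energy. Bringing in zero-point energy leaves us with a 10.8 kcal/mol barrier in electronic energy with zero-point energy above the separated molecules at ωB97M-V/def2-TZVP//B3LYP-D3(BJ)/def2-SVP in the gas phase. Enthalpy is next on the board, with a 10.4 kcal/mol barrier in enthalpy above the separated molecules at ωB97M-V/def2-TZVP//B3LYP-D3(BJ)/def2-SVP in the gas phase. The free energy of activation is the free energy of the saddle point, measured from that of the starting molecules in their standard state. Here we write down a 22.6 kcal/mol barrier in free energy (harmonic, 1 atm) above the separated molecules at ωB97M-V/def2-TZVP//B3LYP-D3(BJ)/def2-SVP in the gas phase. The low modes get their own treatment in a 23.3 kcal/mol barrier in free energy (low modes after Grimme, 1 atm) above the separated molecules at ωB97M-V/def2-TZVP//B3LYP-D3(BJ)/def2-SVP in the gas phase. A change of standard state takes us to a 20.7 kcal/mol barrier in free energy (harmonic, 1 M) above the separated molecules at ωB97M-V/def2-TZVP//B3LYP-D3(BJ)/def2-SVP in the gas phase. With both of these choices in place, we have a 21.4 kcal/mol barrier in free energy (low modes after Grimme, 1 M) above the separated molecules at ωB97M-V/def2-TZVP//B3LYP-D3(BJ)/def2-SVP in the gas phase.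

Now we keep the geometries and vary the level, and the barrier in electronic energy above the separated molecules in the gas phase, always with the saddle point and the minima on both sides as optimised at B3LYP-D3(BJ)/def2-SVP, comes to 5.2 kcal/mol at B3LYP-D3(BJ)/def2-SVP, 10.0 kcal/mol at M06-2X/6-311+G(d,p), 4.6 kcal/mol at PBE0-D3(BJ)/def2-SVP, 8.9 kcal/mol at ωB97X-D/def2-SVP and 9.8 kcal/mol at ωB97M-V/def2-TZVP. Set against the geometry's own level, in electronic energy in the gas phase, the change from B3LYP-D3(BJ)/def2-SVP to M06-2X/6-311+G(d,p)//B3LYP-D3(BJ)/def2-SVP raises the barrier, counted from the separated molecules, by 4.8 kcal/mol. In the next comparison, in electronic energy in the gas phase, the change from B3LYP-D3(BJ)/def2-SVP to ωB97X-D/def2-SVP//B3LYP-D3(BJ)/def2-SVP raises the barrier, counted from the separated molecules, by 3.7 kcal/mol. In the third, in electronic energy in the gas phase, the change from B3LYP-D3(BJ)/def2-SVP to PBE0-D3(BJ)/def2-SVP//B3LYP-D3(BJ)/def2-SVP moves the barrier, counted from the separated molecules, by 0.6 kcal/mol, which counts as about the same.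

Solvent comes at the end of this list. Going from the gas phase to a conductor-like polarizable continuum model of toluene at B3LYP-D3(BJ)/def2-SVP, in electronic energy, raises the barrier, counted from the separated molecules, by 1.2 kcal/mol. Beside that entry, going from the gas phase to the SMD (solvation model based on density) continuum model of toluene at B3LYP-D3(BJ)/def2-SVP, in electronic energy, raises the barrier, counted from the separated molecules, by 1.9 kcal/mol. Moving to the second solvent, going from the gas phase to a conductor-like polarizable continuum model of acetonitrile at B3LYP-D3(BJ)/def2-SVP, in electronic energy, raises the barrier, counted from the separated molecules, by 2.3 kcal/mol. One line further down, going from the gas phase to the SMD (solvation model based on density) continuum model of acetonitrile at B3LYP-D3(BJ)/def2-SVP, in electronic energy, raises the barrier, counted from the separated molecules, by 2.5 kcal/mol.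

Where does the step lead? The path ends at a reaction energy of -46.9 kcal/mol in electronic energy between the minima at the two ends of the path at ωB97M-V/def2-TZVP//B3LYP-D3(BJ)/def2-SVP in the gas phase. The geometry's own level has a reaction energy of -38.0 kcal/mol in electronic energy between the minima at the two ends of the path at B3LYP-D3(BJ)/def2-SVP in the gas phase. Our final figure is a reaction energy of -52.1 kcal/mol in electronic energy between the separate, relaxed molecules of the two sides at ωB97M-V/def2-TZVP//B3LYP-D3(BJ)/def2-SVP in the gas phase. The blind forecast of -50.0 kcal/mol for the reaction energy in electronic energy between the separate, relaxed molecules of the two sides at ωB97M-V/def2-TZVP//B3LYP-D3(BJ)/def2-SVP in the gas phase lies 2.1 kcal/mol over the calculated value.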